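A: Start with the bonds. In `C[C:4](C)(O[C:3](N)=[O:1])[C:9](=O)O` two bonds have to be made: C4-C3 forms and C9-O1 forms. One goes: C4-C9 breaks. And C3-O1, drawn double in the reactant, drops to a single bond.

B: Read that back in groups. C4 is the carbon with the two methyl groups, and C9 is the carbon of the acid group?

A: Yes. C3 is the carbamate carbon, which carries the amino group and O1, and it is linked to C4 through an oxygen atom. The acid group leaves C4 and ends up on O1. The product is `C[C:4]1(C)O[C:3]1(N)[O:1][C:9](=O)O`.

B: C4 and C3 were already bridged by that oxygen, so the product as drawn holds a ring of three atoms. And at the saddle point?

A: There the reacting atoms C4, C3, O1 and C9 form a ring of four atoms. The saddle point and the minima on both sides were optimised at B3LYP-D3(BJ)/def2-SVP, and every other level is a single point on those structures.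

B: Then the open questions are these. How high is the barrier? How far does the number differ from one level to the next?

A: A convention comes before any number: what follows is electronic energy at B3LYP-D3(BJ)/def2-SVP in the gas phase wherever nothing else is named, with each barrier counted from the minimum at the reactant end of the path.

B: Take the dispersion term by itself. What does it do here?

A: In the calculation, at B3LYP-D3(BJ)/def2-SVP, in electronic energy, the D3(BJ) dispersion term moves the barrier, counted from the minimum at the reactant end of the path, by 0.1 kcal/mol, which counts as about the same.

B: What does going to the two remaining levels do?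

A: For one of them, in electronic energy in the gas phase, the change from B3LYP-D3(BJ)/def2-SVP to M06-2X/def2-TZVP//B3LYP-D3(BJ)/def2-SVP lowers the barrier, counted from the minimum at the reactant end of the path, by 2.5 kcal/mol.

B: And the other?

A: For that one, in electronic energy in the gas phase, the change from B3LYP-D3(BJ)/def2-SVP to ωB97M-V/def2-TZVP//B3LYP-D3(BJ)/def2-SVP lowers the barrier, counted from the minimum at the reactant end of the path, by 2.0 kcal/mol.

B: Now the barriers themselves, in the same order of levels.

A: Here they stand side by side: keeping the structures of the saddle point and of the minima on both sides as B3LYP-D3(BJ)/def2-SVP gave them, the barrier in electronic energy above the minimum at the reactant end of the path in the gas phase is 93.1 kcal/mol at B3LYP-D3(BJ)/def2-SVP, 93.2 kcal/mol at B3LYP/def2-SVP, 90.6 kcal/mol at M06-2X/def2-TZVP and 91.0 kcal/mol at ωB97M-V/def2-TZVP.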